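`C[c:7]1[n:11][n:4][cH:9][n:6][n:3]1.CC(=O)O[CH:10]=[CH2:2]`

Reading the drawn structures: C7 bears the methyl group and sits between N3 and N11, while C9 bears a single hydrogen and sits between N4 and N6. On the alkene, C10 bears the ester oxygen and C2 is the methylene end. The whole step as drawn: `C[c:7]1[n:11][n:4][cH:9][n:6][n:3]1.CC(=O)O[CH:10]=[CH2:2]>>CC(=O)O[C@@H:10]1[C@H:9]2[N:4]=[N:11][C@:7](C)([N:3]=[N:6]2)[CH2:2]1`. As drawn, from left to right, this step is a Diels-Alder reaction of an azine with an alkene. C7-C2 and C9-C10 are the new bonds, C2-C10 drops to a single bond, and N3-N6 and N11-N4 each rise to a double bond.

Now the forecast, barrier part. The forecaster reasoned that the oxygen on C10 would feed electron density into the alkene and make it a reasonable partner for the ring. The forecaster judged that the methyl on C7 would work against bonding C2 there. It reasoned that the delocalization of the ring would be disrupted at the transition state. It assumed that no strong charge stabilization would be on offer. For the overall energy, the forecaster reasoned that two carbon-carbon sigma bonds would be won against one carbon-carbon pi bond and the delocalization of the ring. It expected a clearly downhill step held back by the stabilization of the starting ring and the bicyclic frame of the product.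

Convention for everything below: barriers are counted from the separated molecules; unless something else is named they are given in electronic energy, in the gas phase, at ωB97M-V/def2-TZVP//B3LYP-D3(BJ)/def2-SVP. The calculation gives a barrier in electronic energy above the separated molecules at ωB97M-V/def2-TZVP//B3LYP-D3(BJ)/def2-SVP in the gas phase that comes to 14.1 kcal/mol. The blind forecast of 22.0 kcal/mol for the barrier in electronic energy above the separated molecules at ωB97M-V/def2-TZVP//B3LYP-D3(BJ)/def2-SVP in the gas phase came out 7.9 kcal/mol too high.

Now the same saddle point in other kinds of energy, one at a time. Next comes a barrier in electronic energy with zero-point energy above the separated molecules at ωB97M-V/def2-TZVP//B3LYP-D3(BJ)/def2-SVP in the gas phase that comes to 16.0 kcal/mol. Going from electronic energy to enthalpy at B3LYP-D3(BJ)/def2-SVP in the gas phase moves the barrier, counted from the separated molecules, by 0.8 kcal/mol, which counts as about the same. The following entry is a barrier in free energy (harmonic, 1 atm) above the separated molecules at ωB97M-V/def2-TZVP//B3LYP-D3(BJ)/def2-SVP in the gas phase that comes to 30.4 kcal/mol.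

Note to self on Grimme's treatment of low modes: each vibration gets an entropy between that of a harmonic oscillator and that of a free rotor, closer to the rotor the softer the vibration, while zero-point energy and enthalpy stay harmonic. Going from electronic energy to free energy (low modes after Grimme, 1 atm) at B3LYP-D3(BJ)/def2-SVP in the gas phase raises the barrier, counted from the separated molecules, by 16.5 kcal/mol.

Last comes the standard state. The two remaining values are a barrier in free energy (harmonic, 1 M) above the separated molecules at ωB97M-V/def2-TZVP//B3LYP-D3(BJ)/def2-SVP in the gas phase that comes to 28.5 kcal/mol and a barrier in free energy (low modes after Grimme, 1 M) above the separated molecules at ωB97M-V/def2-TZVP//B3LYP-D3(BJ)/def2-SVP in the gas phase that comes to 28.6 kcal/mol.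

Where the step ends: the bicyclic product with its two azo units. For the overall balance the calculation arrives at a reaction energy of -25.2 kcal/mol in electronic energy between the separate, relaxed molecules of the two sides at ωB97M-V/def2-TZVP//B3LYP-D3(BJ)/def2-SVP in the gas phase. The blind forecast of -29.0 kcal/mol for the reaction energy in electronic energy between the separate, relaxed molecules of the two sides at ωB97M-V/def2-TZVP//B3LYP-D3(BJ)/def2-SVP in the gas phase came out 3.8 kcal/mol too low. The other two figures are a reaction energy of -18.6 kcal/mol in electronic energy between the minima at the two ends of the path at ωB97M-V/def2-TZVP//B3LYP-D3(BJ)/def2-SVP in the gas phase and a reaction energy of -12.6 kcal/mol in electronic energy between the minima at the two ends of the path at B3LYP-D3(BJ)/def2-SVP in the gas phase.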